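The reactant end of the path holds two molecules, the azide `COC(=O)[N:9]=[N+:5]=[N-:7]` and the alkene `COC(OC)[C:6](C)=[CH2:2]`. Drawn as one step, the reaction is `COC(=O)[N:9]=[N+:5]=[N-:7].COC(OC)[C:6](C)=[CH2:2]>>COC(=O)[N:9]1[N:5]=[N:7][CH2:2][C@@:6]1(C)C(OC)OC`. The step drawn here, read from left to right, is a 1,3-dipolar cycloaddition of an azide to an alkene.

Reading the drawing at my desk, the azide is a chain of three nitrogens, N9, N5 and N7. N9 carries the methoxycarbonyl group, N5 bears a formal positive charge and N7 a formal negative one. In the alkene, C2 is the methylene end of the double bond. C6 is the other end, and it carries a methyl group and a carbon with two methoxy groups. Two bonds form, N9-C6 and N7-C2. A ring of five atoms closes: N9, N5, N7, C2 and C6. N9-N5 drops to a single bond, and C6-C2 drops to a single bond. In the drawn product N5 and N7 are neutral, and C6 is a stereocentre with one fixed configuration. As someone who makes rings like this, I care about three things: the height of the climb, the place of its top on the way, and how far the new bonds have come there.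

For the energies, the level is B3LYP-D3(BJ)/def2-SVP in the gas phase, the energies are given in electronic energy and a barrier is counted from the complex of the two partners, unless something else is named. For the bonds, by bond order is meant the Wiberg bond order in the IAO basis, by charge the IAO charge.

The atoms to watch on the way up are N9, C6, N7 and C2. Where do these two pairs stand on the climb? At 24% of the stretch of the path in which the bonds change, the electronic energy at B3LYP-D3(BJ)/def2-SVP in the gas phase is 18.2 kcal/mol above the complex of the two partners, with N9-C6 at 2.37 Å (bond order 0.13), N7-C2 at 2.33 Å (0.18).

Where does the transition state lie? The transition state comes at 42% of the stretch of the path in which the bonds change.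

How high is that top? The climb comes out as a 20.3 kcal/mol barrier above the complex of the two partners, in electronic energy at B3LYP-D3(BJ)/def2-SVP in the gas phase. The same climb also comes out as a 24.6 kcal/mol barrier above the complex of the two partners, in electronic energy at ωB97M-V/def2-TZVP//B3LYP-D3(BJ)/def2-SVP in the gas phase.

How far along are the two forming bonds at the transition state? At the transition state the two forming bonds stand, on average, at 33% of their change in bond order; under 40% counts as early and over 60% as late, so it is early; the per cent of the stretch measures something else, the place on the way. Along the path the bonds change in one stage.

Back to N9, C6, N7 and C2. Where do these atoms stand at the close of the stretch in which the bonds change? At 100% of the stretch of the path in which the bonds change, the electronic energy at B3LYP-D3(BJ)/def2-SVP in the gas phase is 9.1 kcal/mol below the complex of the two partners, with N9-C6 at 1.64 Å (bond order 0.85), N7-C2 at 1.49 Å (0.98). The point at 100% of that stretch is not the path's end: its energy stands 12.1 kcal/mol above the minimum at the product end of the path. The step comes out with a reaction energy that comes to -21.2 kcal/mol between the minima at the two ends of the path, in electronic energy at B3LYP-D3(BJ)/def2-SVP in the gas phase.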